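The forecaster thought at once of the tertiary carbon in the tert-butyl group: that centre should decide the character of the transition state. The step in question is drawn as `c1(/C(C)=N/NC(N[C:8](=[O:4])[O:2][C:6]([CH3:3])(C)C)=S)ccc(cc1)N1C(/C(=C\c2ccc(cc2)OC)N=C1C)=O>>c1c(ccc(c1)/C(C)=N/NC(N[C:8](=[O:2])[OH:4])=S)N1C(C)=N/C(=C/c2ccc(OC)cc2)C1=O.C[C:6](C)=[CH2:3]`. Read left to right, the step is a loss of isobutene from a tert-butyl carbamate.

In the reactant C8 bears O4 as its carbonyl oxygen, O2 as the link to C6, and a nitrogen joined to the thiocarbonyl carbon. H3 is one of the hydrogens on C3, a methyl carbon of the tert-butyl group. In the products the former H3 stands on O4, and C6 and C3 belong to isobutene. Three bonds are marked: O4-H3 forms, while O2-C6 and C3-H3 break. C8-O4 turns into a single bond, C8-O2 becomes a double bond, and C6-C3 turns into a double bond.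

The forecaster expected C6 to stabilise positive charge well, so O2-C6 should stretch far ahead of the proton transfer. It pictured a tight ion-pair-like structure, with a cation-like tert-butyl fragment sitting on a carbamate-like anion. O2-C6 should therefore stretch beyond the value for a simple primary ester. C3-H3 should be only moderately stretched. The forecaster reasoned that the cation-like methyl hydrogen would be acidic, and that the basic oxygen O4 would take it up late.

The forecaster thought the nitrogen on C8 would make O4 more basic than in a plain ester. It reasoned that the thiocarbonyl group would reduce that donation and would also make the departing fragment a better leaving group, so that the two effects should roughly offset. It judged the remote aryl, imidazolone and hydrazone portions to be spectators. The forecaster thought charge separation would be costly in the gas phase, and that this cost should show in the barrier. It reasoned that the cyclic transition state would lose little entropy, so the free energy barrier should lie close to the enthalpic one.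

Now to the calculation. Values are gas-phase free energy (1 atm, 298 K, low modes after Grimme), measured from the reactant-side minimum. Both geometries and energies are those of a neural network potential named OrbMol v2. The potential imitates ωB97M-V with def2-TZVPD. A small network trained on related steps at the potential's target DFT level corrected each electronic energy. The bond orders are of Wiberg's kind, computed with GFN2-xTB.

How much does the step cost? The computation yields a barrier of 35.7 kcal/mol. The blind guess of 35.5 kcal/mol for the barrier was 0.2 kcal/mol too low. The step as a whole carries an energy change of 9.4 kcal/mol from one end of the path to the other, the products lying together as one complex. The barrier belongs to a single starting conformer.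

Around the carbamate carbon, the transition state has C8-O4 with a bond order of 1.40 at the saddle and C8-O2 with a bond order of 1.50. The alkene carbons there show C6-C3 with a bond order of 1.36. For the three bonds drawn as made or broken, the same structure has O4-H3 with a bond order of 0.26, O2-C6 with a bond order of 0.14 and C3-H3 with a bond order of 0.55.

The product carries an O4-H3 distance of 0.98 Å at the path's end, and the saddle point has O4-H3 at 1.43 Å at the saddle point. The bond to the tertiary carbon comes next: the reactant has O2-C6 at 1.47 Å at the reactant end of the path, and the computed saddle point has O2-C6 measuring 2.28 Å at the saddle point. The forecast of 2.35 Å for O2-C6 was 0.07 Å too long. The methyl hydrogen remains: the reactant has C3-H3 at 1.09 Å at the start of the path, and the saddle point has C3-H3 at 1.25 Å at the saddle point. The forecast of 1.27 Å for C3-H3 ended up 0.02 Å too long. The thermal terms stem from the potential without the correction.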